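How high is the barrier when rhodium takes this aromatic carbon? Here is the step.

`[Rh+2:5]<-1<-2<-3<-4(<-[n:4]5c(cccc5)-c5[cH:6]cnc(Nc6cc(ccc6)C)n5)([O:2]C(C)=[O:1])<-[c]5([c]4([c]1([c]2(C)[c-]35C)C)C)C>>[Rh+2:5]<-1<-2<-3<-45(<-[n:4]6ccccc6-c6nc(Nc7cc(C)ccc7)nc[c:6]56)(<-[O:2]=C([OH:1])C)<-[c]5([c]4([c]1(C)[c-]3([c]52C)C)C)C`

The step is a metalation of an aromatic carbon by rhodium, with the proton passed to a bound carboxylate. A pyridine ring sits on the pyrimidine ring next to C6, and the pyrimidine carries a methylphenylamino group between its ring nitrogens. The origin of coordinates and energies is a neural network potential, OrbMol v2. The ligands on Rh5 at the start include pentamethylcyclopentadienyl and acetate, and N4 of the pyridine ring holds the metal as well. As drawn, Rh5-C6 and H6-O1 form, and C6-H6 breaks. At the start C6 is within reach of Rh5, a contact that is not drawn. The start is the form with one carboxylate arm free, and the cost of getting there from the chelate is not counted. The whole carries one positive charge overall, with no counterion.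

The forecaster had a note on the starting form, the drawing and the kind of step, and no number. It judged the start already well along the path, with the pyridine holding the metal, C6 leaning on Rh5 and the free oxygen O1 in reach of H6, and it reasoned that no ligand had to leave and no acetate arm had to open. Most of the barrier, it thought, lay in stretching C6-H6 and in the twist that brought the rings into a chelate. It weighed the electron-rich ring on the metal against the cationic charge, took C6 as the least electron-poor carbon of the pyrimidine, and set the amino group aside as too remote to count for much. It pictured a concerted proton shift, with the metal-carbon bond nearly made and the proton about midway to O1. For the energy change it set a strong metal-aryl bond and a new bond to O1 against the lost bond to C6 and the lost hold of a charged acetate, with neutral acetic acid held only weakly, and it judged that these terms roughly cancelled.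

OrbMol v2 imitates ωB97M-V/def2-TZVPD; a small network trained at that level on similar steps corrected the electronic energies. Electronic energies contain no zero-point energy, while a hydrogen moves in this step. Counting starts at the first minimum, in gas-phase electronic energy. The computation gives a climb of 6.5 kcal/mol to the saddle point. The path started from a single initial conformer. For the barrier the guess stood at 11.0 kcal/mol, 4.5 kcal/mol too high. Rh5-C6 runs from 2.44 Å through 2.17 Å at the top of the barrier to 2.05 Å. On Rh5-C6 at the transition state the forecaster said 2.20 Å, which is 0.03 Å too long. C6-H6 is 1.09 Å in the starting form and 1.33 Å at the top of the barrier. The guess for C6-H6 at the transition state, 1.35 Å, proved 0.02 Å too long. At the top of the barrier H6-O1 is 1.31 Å, in the final form 0.99 Å. The angle C6-H6-O1 is 174° at the top of the barrier. At the top of the barrier Rh5-N4 is 2.10 Å; it is 2.11 Å in the starting form and 2.11 Å in the final form. Rh5-O2 runs from 2.06 Å in the starting form to 2.10 Å at the top of the barrier and to 2.18 Å in the final form. The angle N4-Rh5-C6 is 77° at the top of the barrier and 78° in the final form. The angle O2-Rh5-C6 measures 99° at the top of the barrier. Counted from the start, the final form is 4.8 kcal/mol lower. The final form faces a return barrier of 11.3 kcal/mol. The guess of 0.0 kcal/mol for end minus start came out 4.8 kcal/mol too high. The remaining steps of the cycle were not computed.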